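Take the two molecules of this step and look at what sits on the atoms that will react: `O=c1o[cH:9][cH:5][cH:2][cH:4]1.c1csc([CH:6]=[CH2:1])n1>>O=C1O[C@H:9]2[CH:5]=[CH:2][C@@H:4]1[CH2:1][C@H:6]2c1nccs1`. On the left you have a six-membered ring that contains an ester group. C9 carries the ring oxygen, and C4 stands next to the carbonyl carbon. C5 and C2 lie between these two atoms. In the second molecule, C6 carries the thiazole ring, and C1 is a plain methylene end. Which bonds must form? C4-C1 and C9-C6 are the new bonds, and they bridge the old ring into a bicyclic lactone, while C2-C5 rises to a double bond and C1-C6, C2-C4 and C5-C9 drop to single bonds.

The step drawn here, read from left to right, is a Diels-Alder reaction of a 2-pyrone with an alkene.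

What would you expect from the structures alone? The forecaster reasoned that the pyrone ring must give up its delocalization, and it reasoned that the vinyl group must give up its conjugation with the thiazole. It expected the thiazole to activate the vinyl group only weakly. The forecaster thought that the oxygen-bearing C9 would pair more naturally with C1, so it expected the bond to C6 to make the approach costlier. The forecaster concluded that this step should climb higher than a simple open-chain diene would. And the energy of the whole step? The forecaster reasoned that trading two pi bonds for two sigma bonds should release a lot of energy. It expected the lost ring delocalization and the bridged lactone to take back a portion of that gain, and it expected the step to remain downhill.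

Now to the calculation. What follows is electronic energy at ωB97M-V/def2-TZVP on geometries from B3LYP-D3(BJ)/def2-SVP in the gas phase, with each barrier counted from the separated molecules, wherever nothing else is named. How high is the climb, then? The calculation arrives at a 19.5 kcal/mol barrier in electronic energy above the separated molecules at ωB97M-V/def2-TZVP//B3LYP-D3(BJ)/def2-SVP in the gas phase. The blind forecast of 29.0 kcal/mol for the barrier in electronic energy above the separated molecules at ωB97M-V/def2-TZVP//B3LYP-D3(BJ)/def2-SVP in the gas phase came out 9.5 kcal/mol too high.

What happens if you leave the structures alone and change only the method? Keeping the structures of the saddle point and of the minima on both sides as B3LYP-D3(BJ)/def2-SVP gave them, the barrier in electronic energy above the separated molecules in the gas phase is 15.0 kcal/mol at B3LYP-D3(BJ)/def2-SVP, 19.3 kcal/mol at M06-2X/def2-TZVP, 11.9 kcal/mol at PBE0-D3(BJ)/def2-SVP, 15.1 kcal/mol at PBE0-D3(BJ)/def2-TZVP and 19.5 kcal/mol at ωB97M-V/def2-TZVP. Take the comparisons one at a time. To begin with, set against B3LYP-D3(BJ)/def2-SVP, M06-2X/def2-TZVP//B3LYP-D3(BJ)/def2-SVP raises the barrier, counted from the separated molecules, by 4.3 kcal/mol; both barriers are in electronic energy in the gas phase. Next, set against B3LYP-D3(BJ)/def2-SVP, PBE0-D3(BJ)/def2-SVP//B3LYP-D3(BJ)/def2-SVP lowers the barrier, counted from the separated molecules, by 3.1 kcal/mol; both barriers are in electronic energy in the gas phase. Finally, set against B3LYP-D3(BJ)/def2-SVP, PBE0-D3(BJ)/def2-TZVP//B3LYP-D3(BJ)/def2-SVP moves the barrier, counted from the separated molecules, by 0.1 kcal/mol: the two values count as about the same; both barriers are in electronic energy in the gas phase.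

Where does the step lead? The path closes with a reaction energy that comes to -22.7 kcal/mol in electronic energy between the minima at the two ends of the path at ωB97M-V/def2-TZVP//B3LYP-D3(BJ)/def2-SVP in the gas phase. The same path carries a reaction energy that comes to -15.3 kcal/mol in electronic energy between the minima at the two ends of the path at B3LYP-D3(BJ)/def2-SVP in the gas phase. The step as a whole comes with a reaction energy that comes to -29.0 kcal/mol in electronic energy between the separate, relaxed molecules of the two sides at ωB97M-V/def2-TZVP//B3LYP-D3(BJ)/def2-SVP in the gas phase. The blind forecast of -18.0 kcal/mol for the reaction energy in electronic energy between the separate, relaxed molecules of the two sides at ωB97M-V/def2-TZVP//B3LYP-D3(BJ)/def2-SVP in the gas phase came out 11.0 kcal/mol too high.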